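The first thought on seeing `O=C1NC(=CC(=O)[C@]21O[C@H:8]2C(=O)C)C.c12c(C([N:6]([O:1])C1=O)=O)cccc2>>C(=O)(C)[C:8]1O[C@@]21C(NC(=CC2=O)C)=O.c1cccc2C([N:6](C(=O)c21)[OH:1])=O` would be of the oxyl oxygen O1 abstracting H8 from the epoxide carbon C8, which would leave a carbon radical on the three-membered ring. The forecaster was shown the drawings, the bonds that change, the method and what was asked, but no number. Read left to right, the step is a hydrogen atom transfer to the phthalimide N-oxyl radical.

How strong should the bond to H8 be? The forecaster reasoned that the ring oxygen could stabilise a radical on C8 through its lone pair. It thought the acetyl carbonyl could delocalise that radical. The forecaster argued that the epoxide ring would resist the planarisation this needs. It reasoned that an exocyclic bond on a three-membered ring would be stronger than an ordinary one. The radical would stay partly pyramidal, and it should gain less stabilisation.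

How high should the barrier be? The forecaster judged that the neighbouring spiro carbon and its two carbonyl groups would make the site still more electron-poor. It thought the electrophilic oxyl would be a poor polar match. The transition state should get little help from charge transfer. The forecaster expected the carbon-hydrogen bond to be somewhat stronger than the oxygen-hydrogen bond being formed. The barrier should therefore be clearly higher than for a benzylic or simple ether hydrogen. The forecaster assumed that lost stretching zero-point energy would lower it a little and that the tighter transition state would add a little in free energy.

What should the transition state look like? The forecaster pictured it as nearly symmetric and slightly late. It expected C8-H8 to be clearly stretched. It expected H8-O1 to be the shorter of the two, since oxygen-hydrogen bonds should be naturally shorter.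

What do the energies come to? For what comes next, gas-phase free energy (1 atm, 298 K, Grimme's treatment of low modes) is meant, measured from the complex of both partners. The source of both energies and geometries is OrbMol v2 (a neural network potential). The potential approximates ωB97M-V/def2-TZVPD. Every electronic energy holds a correction from a small network taught on similar steps at the potential's target DFT level.

The calculation returns a reaction energy that comes to 9.5 kcal/mol between the two end minima, with the products still together as one complex. For the transition state, it has a barrier of 25.3 kcal/mol. The blind guess of 17.0 kcal/mol for the barrier lies 8.3 kcal/mol under the calculated value. The start is one located arrangement of the partners, in one conformer, which need not be the lowest.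

What of the bond that breaks? The reactant has C8-H8 of length 1.09 Å at the start of the path, and the transition state has C8-H8 measuring 1.39 Å at the saddle. The forecast of 1.32 Å for C8-H8 is 0.07 Å shorter than the calculated value.

How does the oxyl itself change at N6-O1? The three structures show N6-O1 measuring 1.25 Å at the path's start, an N6-O1 distance of 1.32 Å at the saddle and an N6-O1 distance of 1.37 Å at the product end.

What of the bond that forms? The product has an H8-O1 separation of 1.00 Å at the product end of the path, and the transition state has H8-O1 measuring 1.15 Å at the saddle point. The forecast of 1.19 Å for H8-O1 is 0.04 Å longer than the calculated value. Not drawn is a hydrogen bond at the end, from the former H8 to a carbonyl oxygen (two bonds from C8). The thermal terms stem from the potential without the correction.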